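Two methylene ends are the carbons that meet in `C[N+:6]([C-:4](c1ccc(Cl)cc1)[CH:8]=[CH2:3])=[CH2:9]>>C[N:6]1[C:4](c2ccc(Cl)cc2)=[CH:8][CH2:3][CH2:9]1`: C3 stands at the tip of a vinyl group, whose other carbon C8 bears one hydrogen and is attached to C4, and C9 is doubly bonded to N6. N6 also bears a methyl group, and C4, which lies between C8 and N6, bears a para-chlorophenyl group. As drawn, from left to right, this step is a 1,5-electrocyclisation of a C-vinyl azomethine ylide. The reacting framework of the reactant is an open chain of five atoms, in the order C3, C8, C4, N6, C9, with a formal positive charge on N6 and a formal negative charge on C4. The product carries no formal charge and holds a five-membered ring of those same five atoms. The new bond on the product side is C9-C3, which closes that ring. No link between two atoms is gone on the product side; what is gone are two double bonds. N6-C9 drops to a single bond, and C8-C3 drops to a single bond, while C4-C8 rises to a double bond. In the product N6 has three single bonds, to C4, to C9 and to its methyl group. A reaction energy is the difference between the reactant and the product, each at its lowest located minimum; the energies are electronic, in the gas phase; both levels are run on one set of geometries, from B3LYP-D3(BJ)/def2-SVP. From B3LYP-D3(BJ)/def2-SVP to B3LYP-D3(BJ)/def2-TZVP this step's reaction energy goes from -38.5 kcal/mol to -36.1 kcal/mol: a shift of +2.4 kcal/mol. Among the 124 steps counted for this class, shifts run from +2.3 kcal/mol to +3.9 kcal/mol in eight cases of ten, with a median of +2.9 kcal/mol; this step is among those counted and lies inside that span. As to a further step of the class, the reaction energy at B3LYP-D3(BJ)/def2-TZVP is estimated as the one at B3LYP-D3(BJ)/def2-SVP plus 2.9 kcal/mol, with a margin of 1.0 kcal/mol (how far the span above reaches from its median); it is the shift's spread that the margin measures: how near either level comes to the true value is another matter. This step by the rule: -38.5 kcal/mol plus 2.9 kcal/mol comes to -35.6 kcal/mol; the value computed at B3LYP-D3(BJ)/def2-TZVP is -36.1 kcal/mol, a gap of 0.5 kcal/mol, inside the margin. B3LYP-D3(BJ)/def2-TZVP puts this step's reaction energy too high: on the same geometries ωB97M-V/def2-TZVP gives -46.6 kcal/mol.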